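The question is how far the two forming bonds of this step have come at its saddle point, and where that places the step among others of its class. On the alkene `C/[CH:5]=[CH:8]\c1ccncc1`, C8 carries one hydrogen and a pyridine ring, joined through the ring carbon opposite the ring nitrogen, and C5 carries one hydrogen and a methyl group. As drawn, the methyl group and the pyridine ring stand cis across the double bond between C5 and C8. On the partner `[CH2:6]=[S+:9][O-:2]`, C6 is a methylene end with two hydrogens, S9 sits between C6 and O2, and O2 is a terminal atom. S9 bears a formal positive charge and O2 a formal negative charge. The reaction as drawn is `[CH2:6]=[S+:9][O-:2].C/[CH:5]=[CH:8]\c1ccncc1>>C[C@H:5]1[CH2:6][S:9][O:2][C@H:8]1c1ccncc1`. As drawn, from left to right, this step is a 1,3-dipolar cycloaddition of a sulfine (a thiocarbonyl oxide) to an alkene.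

Reading across the arrow, two bonds form, both between the partners. C6-C5 joins the methylene end of the sulfine to the alkene carbon that bears the methyl group. O2-C8 joins the terminal oxygen to the alkene carbon that bears the pyridine ring. In the same step C6-S9 drops to a single bond, and C5-C8 drops to a single bond. The formal charges on S9 and O2 are gone in the product, which carries no formal charge at any atom. The product `C[C@H:5]1[CH2:6][S:9][O:2][C@H:8]1c1ccncc1` is a saturated five-membered ring of three carbons, one sulfur and one oxygen. Going round it, the atoms run C5, C6, S9, O2, C8 and back to C5. The methyl group stays on C5, whose ring neighbours are C6 and C8. The pyridine ring stays on C8, whose ring neighbours are C5 and O2. Each of these two carbons keeps its one hydrogen and is a stereocentre in the product as drawn. At the saddle point the reacting atoms C5, C6, S9, O2 and C8 form a ring of five atoms, and the shape is endo.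

Energies are electronic, at B3LYP-D3(BJ)/def2-SVP in the gas phase, counted from the complex of the two partners; how far a bond has come means the share made of its change in Wiberg bond order between the path's two ends. The step has a barrier of 16.6 kcal/mol and a reaction energy of -36.4 kcal/mol. The saddle point in numbers: C6-C5 2.12 Å (bond order 0.43) and O2-C8 2.42 Å (bond order 0.22). 32%: so far, on the mean, the two forming bonds have come at the saddle point; over 299 steps of the class, computed alike, the median is 37%, and the middle eight tenths run from 33% to 39%: this step lies at the lower edge of that span, within a point of its end. Of these steps the half with a reaction energy of -30.6 kcal/mol or under has its saddle points at a median of 36%, the other half at 38%: in this class the bonds have come less far at the saddle points of the more downhill steps; this step is of the more downhill half. The 87 classes computed alike, cut in three by their median reaction energies: in the most downhill third (-107.9 kcal/mol to -31.5 kcal/mol) the classes' saddle points lie at a median of 27%, in the middle third at 39%, in the third at the uphill end (-9.5 kcal/mol to +39.7 kcal/mol) at 51%; this step's class, at -30.6 kcal/mol, is of the middle third; for related steps textbooks know this direction, the more downhill the earlier the saddle point, as the Hammond postulate. In this step's class the bonds have come within 4 points of the class's median in eight of ten or more of the steps: so much to allow for on a next step of the class; less far the more downhill that next step is. The def2-SVP basis is too small for the bonds of oxidised sulfur. On the same geometries the more reliable ωB97M-V/def2-TZVP gives this step a barrier of 25.6 kcal/mol and a reaction energy of -31.0 kcal/mol. At ωB97M-V/def2-TZVP the median reaction energy for this step's class would be about -27 kcal/mol in place of -30.6 kcal/mol.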